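Student: when somebody quotes "the barrier" of this cycloaddition, which number is meant?

Tutor: Look at the bonds to begin with. In `Br/[CH:9]=[CH:2]/[CH:4]=[CH2:5].O=C/[CH:7]=[CH:3]/C(F)(F)F>>O=C[C@H:7]1[C@@H:9](Br)[CH:2]=[CH:4][CH2:5][C@@H:3]1C(F)(F)F` two new bonds are made, C5-C3 forms and C9-C7 forms. Within the diene `[CH2:5]=[CH:4]/[CH:2]=[CH:9]/Br`, C5-C4 drops to a single bond, C2-C9 drops to a single bond, and C4-C2 rises to a double bond. In the other partner, `O=C/[CH:7]=[CH:3]/C(F)(F)F`, C3-C7 drops to a single bond. The reacting atoms form a ring of six atoms at the transition state, which is endo, with the diene s-cis. That is one saddle point. How high does it stand, and above what?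

A convention is needed before any energy: what follows is electronic energy at ωB97M-V/def2-TZVP on geometries from B3LYP-D3(BJ)/def2-SVP in the gas phase wherever nothing else is named, with each barrier counted from the separated molecules. On that footing the calculation gives a barrier in electronic energy above the separated molecules at ωB97M-V/def2-TZVP//B3LYP-D3(BJ)/def2-SVP in the gas phase that comes to 13.2 kcal/mol.

Now go through the kinds of energy in turn. With the vibrations at rest included, the same saddle point has a barrier in electronic energy with zero-point energy above the separated molecules at ωB97M-V/def2-TZVP//B3LYP-D3(BJ)/def2-SVP in the gas phase that comes to 15.2 kcal/mol. The thermal terms then lead to a barrier in enthalpy above the separated molecules at ωB97M-V/def2-TZVP//B3LYP-D3(BJ)/def2-SVP in the gas phase that comes to 14.3 kcal/mol. What does the free energy make of it? The harmonic treatment yields a barrier in free energy (harmonic, 1 atm) above the separated molecules at ωB97M-V/def2-TZVP//B3LYP-D3(BJ)/def2-SVP in the gas phase that comes to 29.2 kcal/mol. Treating the low modes differently, one finds a barrier in free energy (low modes after Grimme, 1 atm) above the separated molecules at ωB97M-V/def2-TZVP//B3LYP-D3(BJ)/def2-SVP in the gas phase that comes to 29.9 kcal/mol.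

A free energy also carries a standard state. The standard state of a free energy for dissolved species is a fixed reference concentration of each species, where a gas is referred to a fixed pressure. At that concentration the computed value is a barrier in free energy (low modes after Grimme, 1 M) above the separated molecules at ωB97M-V/def2-TZVP//B3LYP-D3(BJ)/def2-SVP in the gas phase that comes to 28.0 kcal/mol.

From where else can the count start? Two molecules that meet offer a second zero. Counting from it, the bare energy is a barrier in electronic energy above the complex of the two partners at ωB97M-V/def2-TZVP//B3LYP-D3(BJ)/def2-SVP in the gas phase that comes to 14.7 kcal/mol. In free energy the same starting point leaves a barrier in free energy (low modes after Grimme, 1 M) above the complex of the two partners at ωB97M-V/def2-TZVP//B3LYP-D3(BJ)/def2-SVP in the gas phase that comes to 17.9 kcal/mol. How far apart do the two zeros lie on the geometry's own footing? There, counted from the complex of the two partners the barrier in electronic energy at B3LYP-D3(BJ)/def2-SVP in the gas phase is 4.5 kcal/mol higher than counted from the separated molecules. One caution: in a basis of this size each partner borrows the other's basis functions once the two are close, which lowers the complex and the transition state by a few kcal/mol against the separated molecules (basis-set superposition).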